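What changes in the step `C[N+:2](=[CH2:1])[N-:4]C(=O)C(F)(F)F.CS[C:6]#[C:8]C>>CS[C:6]1=[C:8](C)[N:4](C(=O)C(F)(F)F)[N:2](C)[CH2:1]1`, what does its transition state look like, and how high is its barrier?

On the drawing, C1 is a methylene end joined by a double bond to N2, and N2 bears a methyl group and a formal positive charge. N4, bonded to N2, carries the formal negative charge and the trifluoroacetyl group. The other molecule holds a triple bond between C6, which bears the methylthio group, and C8, which bears a methyl group. Partner A is `[CH2:1]=[N+:2](C)[N-:4]C(=O)C(F)(F)F`, which bears C1, N2 and N4, and partner B is `C[C:8]#[C:6]SC`, which bears C6 and C8.

As drawn, from left to right, this step is a 1,3-dipolar cycloaddition of an azomethine imine to an alkyne.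

The two bonds that form are C1-C6 and N4-C8. The product holds a five-membered ring. C1-N2 drops to a single bond. C6-C8 is drawn as a triple bond on the left and as a double bond on the right.

The forecaster reasoned that the trifluoroacetyl group would draw the lone pair of N4 into its carbonyl and make that nitrogen a reluctant partner. It reasoned that the carbon-carbon contact would be the stronger one. The forecaster concluded that C1-C6 would be further along at the transition state than N4-C8. It also expected C1-C6 to be the shorter of the two forming bonds there. The forecaster judged that the unactivated alkyne and the deactivated nitrogen would push the barrier up, but that the heteroatom substituents would lower the distortion cost.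

Now the saddle point, which has a single imaginary frequency of 297i cm-1. Its optimised structure has C1-C6 at 2.30 Å and N4-C8 at 2.38 Å at the transition state. For the new carbon-carbon bond, the forecast of 2.15 Å for C1-C6 is 0.15 Å shorter than the calculated value and counts as a hit. The forecast of 2.45 Å for N4-C8 is 0.07 Å longer than the calculated value and counts as a hit.

How far has each bond come? Bond orders are Wiberg bond orders in the IAO basis and charges are IAO charges, at B3LYP-D3(BJ)/def2-SVP. The forming bonds stand at a bond order of 0.26 for C1-C6 at the transition state and a bond order of 0.20 for N4-C8. The two bonds of the starting skeleton stand at a bond order of 1.47 for C1-N2 and a bond order of 2.43 for C6-C8. C1-C6 has made 26% of its change in bond order, and N4-C8 has made 19% of its change in bond order. On the relative progress of the two bonds, the blind forecast that C1-C6 would be further along than N4-C8 at the transition state has the numbers leaning in its favour: they put C1-C6 ahead, though not by enough on every measure for a firm call.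

Where between reactant and product does this point lie? This is an early transition state, and on average the two forming bonds stand at 22% of their change in bond order at the transition state. The path has a single stage.

The energies come next. Unless something else is named, barriers are counted from the complex of the two partners and given in electronic energy with zero-point energy, in the gas phase, at ωB97M-V/def2-TZVP//B3LYP-D3(BJ)/def2-SVP. What does it cost to bend each partner into shape? The electronic distortion energy of partner A at B3LYP-D3(BJ)/def2-SVP in the gas phase, 19.9 kcal/mol, is larger than that of partner B, 8.3 kcal/mol. Against this cost stands an electronic interaction energy of -19.9 kcal/mol between the two distorted partners at the transition state at B3LYP-D3(BJ)/def2-SVP in the gas phase.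

For the climb itself, the calculation gives a 10.1 kcal/mol barrier at ωB97M-V/def2-TZVP//B3LYP-D3(BJ)/def2-SVP in the gas phase, in electronic energy with zero-point energy, above the complex of the two partners. As for its height, the blind forecast of 19.0 kcal/mol for the barrier in electronic energy with zero-point energy above the complex of the two partners at ωB97M-V/def2-TZVP//B3LYP-D3(BJ)/def2-SVP in the gas phase lies 8.9 kcal/mol over the calculated value.

Where does the step end? The path finishes with C1-C6 measuring 1.52 Å at the product end of the path and N4-C8 measuring 1.43 Å. The two minima are separated by a -59.2 kcal/mol reaction energy at ωB97M-V/def2-TZVP//B3LYP-D3(BJ)/def2-SVP in the gas phase, in electronic energy with zero-point energy, between the minima at the two ends of the path.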